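How high is the barrier when this ring leaves its chair? Let us turn to the drawing and see what is on the board.

`[H]/N=C\C[C@H](O)[CH2:3][CH:5]1[CH2:2][CH2:1][N:8]([c:7]2c(Oc3ccccc3)ccc[cH:6]2)[CH2:4][CH2:9]1`

We trace the six-membered ring first: it runs C5-C2-C1-N8-C4-C9 and returns to C5, and these are the atoms that move. No bond forms or breaks: this is a piperidine ring moving out of its chair. N8 carries an aryl ring through C7, and that aryl ring holds a phenoxy group on the ortho carbon on the far side from C6. C5 carries C3, the first atom of a chain that bears a hydroxyl group and ends in an imine. C3 on C5 is equatorial in the starting chair. The two minima are a chair and a twist-boat. We mark those two ends on the board and draw the path between them. Behind both energies and geometries stands OrbMol v2, which is a neural network potential.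

Before any energy was seen, the forecaster began from a plain saturated six-membered carbocycle, where leaving the chair means crossing a crest and settling into a twist-boat, and then adjusted for what differs here. Nitrogen N8 replaces a carbon, its bonds to C1 and C4 are shorter, and it has no axial hydrogen in the usual sense, so the forecaster took eclipsing and flagpole penalties to be fewer and both energies to come down slightly. It reasoned that the aryl group partly flattens N8 and softens the ring there, yet the ortho phenoxy group turns that aryl ring out of the nitrogen plane, leaving N8 fairly pyramidal. The ortho crowding against the hydrogens on C1 and C4 seemed likely to ease a little as the ring distorted, again a small lowering. C3 could stay pseudo-equatorial in the twist-boat, and it was given only a small penalty at the crest. The hydroxyl and imine tail lay far from the ring and might fold onto the aryl ether in either form, but the forecaster saw no systematic change from it. It therefore settled on a barrier slightly below that of the carbocycle and a twist-boat somewhat above the chair.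

Now we open the calculation and follow the ring from the chair outward. The potential aims to copy ωB97M-V with def2-TZVPD. We look at the geometry first, keeping N8 and its aryl ring in view. The total pucker of the ring goes from 0.57 Å in the chair to 0.60 Å at the transition state and to 0.78 Å in the twist-boat. At the transition state the departure from flat about N8-C7 comes to about 15°. Now we write the energies on the board, in order along the path. Barriers count from the starting minimum, as gas-phase electronic energy. Along this path the ring crosses a saddle point 8.6 kcal/mol above the start. The path was traced from one initial conformer. On the barrier the forecaster said 10.0 kcal/mol, which is 1.4 kcal/mol too high. We move on to the far end of the step. Counted from the start, the final form is 2.6 kcal/mol higher. The same crest costs 6.0 kcal/mol for the reverse step. On the end minus the start the forecaster gave 5.2 kcal/mol, which is 2.6 kcal/mol too high. That brings us to the edge of our board. The opposite chair lies beyond this step and was left out.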